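On seeing the structures, the forecaster thought of the weak nitrogen-oxygen bond inside the ring. Put the reaction on the board with me: `O=[c:4]1[o:9][n:3][c:2](-[c:7]2ccc(-c3ccncc3)nc2)[o:1]1>>O=[C:4]=[O:9].c1cc(-c2cc[c:7]([N:3]=[C:2]=[O:1])cn2)ccn1`. What do you see on the left? You see a five-membered ring of C4, O9, N3, C2 and O1, with an exocyclic oxygen on C4 and a pyridine ring attached to C2 through C7. That pyridine ring carries a second pyridine ring. And on the right? You see carbon dioxide, built from C4, O9 and the exocyclic oxygen, and an isocyanate in which N3 holds C7 and C2 holds O1. Now read the bond changes: C7-N3 forms, while C7-C2, N3-O9 and C4-O1 break. That makes one bond formed and three broken. The step drawn here, read from left to right, is a loss of carbon dioxide from a dioxazolone to an isocyanate (the Lossen type).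

What would somebody make of this with no numbers at hand? The forecaster reasoned that the weak ring bond and the pull of releasing carbon dioxide would drive the step. The forecaster pictured the aryl group migrating from C2 to N3 in the same motion. How high should the barrier be? The forecaster argued that the electron-poor migrating ring should make C7 less nucleophilic and raise the barrier a little. From this the forecaster inferred a figure for the barrier. And the geometry? The forecaster expected N3-O9 to be stretched well past its reactant value. It pictured C7 bridging between C2 and N3, and it expected C7-C2 to be only moderately lengthened. It concluded that the transition state should sit in the middle of the path, with the rupture of N3-O9 far advanced and the migration and the release of carbon dioxide only partly done.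

Now the calculation. It locates a saddle point with a single imaginary frequency of 414i cm-1, and the path has a single stage. Take the migrating bond. You begin with C7-C2 measuring 1.45 Å at the reactant end of the path. Follow it along the path and you reach C7-C2 measuring 1.52 Å at the transition state. The forecast of 1.75 Å for C7-C2 came out 0.23 Å too long. Take the ring bond next. The optimised structures give N3-O9 measuring 1.40 Å at the reactant end of the path and then N3-O9 measuring 1.92 Å at the transition state. The forecast of 1.90 Å for N3-O9 came out 0.02 Å too short, which counts as a hit. What about the other two bonds? The remaining ring bond shows C4-O1 measuring 1.38 Å at the reactant end of the path and then C4-O1 measuring 2.14 Å at the transition state. For the new bond you find C7-N3 measuring 2.15 Å and then C7-N3 measuring 1.38 Å at the product end of the path. Where does the motion sit in the imaginary mode? Of the stretching of the four forming and breaking bonds in the imaginary mode, N3-O9 makes up 43%, and of the stretching of the four forming and breaking bonds in the imaginary mode, C4-O1 makes up 36%.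

How far has each bond come? Bond orders are Wiberg bond orders in the IAO basis and charges are IAO charges, at B3LYP-D3(BJ)/def2-SVP. Around the migrating carbon you read a bond order of 0.16 for C7-N3 at the transition state and a bond order of 0.85 for C7-C2. The two ring bonds stand at a bond order of 0.36 for N3-O9 and a bond order of 0.19 for C4-O1. Now put those in terms of progress. C7-N3 has made 14% of its change in bond order, and C7-C2 has made 20% of its change in bond order. N3-O9 has made 64% of its change in bond order, and C4-O1 has made 80% of its change in bond order. The guess that the release of carbon dioxide would lag behind the rupture of N3-O9 does not hold: the breaking of C4-O1 is further along. On average the four forming and breaking bonds stand at 45% of their change in bond order, and the step shows a synchronicity of 0.59 at the transition state. The blind forecast that the transition state would be central holds: this is a central transition state.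

Last question: how high is the climb? The level is ωB97M-V/def2-TZVP//B3LYP-D3(BJ)/def2-SVP in the gas phase and the energies are given in free energy (harmonic, 1 atm), unless something else is named; a barrier is counted from the minimum at the reactant end of the path. Over the whole step, the calculation has a -47.9 kcal/mol reaction energy in free energy (harmonic, 1 atm) between the minima at the two ends of the path at ωB97M-V/def2-TZVP//B3LYP-D3(BJ)/def2-SVP in the gas phase. Now the barrier itself. On the geometries optimised at B3LYP-D3(BJ)/def2-SVP, the saddle point's and those of the minima on both sides, the barrier in free energy (harmonic, 1 atm) above the minimum at the reactant end of the path in the gas phase comes to 37.1 kcal/mol at B3LYP-D3(BJ)/def2-SVP, 36.1 kcal/mol at B3LYP-D3(BJ)/6-31G(d), 42.0 kcal/mol at M06-2X/6-311+G(d,p), 44.7 kcal/mol at PBE0-D3(BJ)/def2-SVP and 39.8 kcal/mol at ωB97M-V/def2-TZVP. The blind forecast of 32.0 kcal/mol for the barrier in free energy (harmonic, 1 atm) above the minimum at the reactant end of the path at ωB97M-V/def2-TZVP//B3LYP-D3(BJ)/def2-SVP in the gas phase came out 7.8 kcal/mol too low.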